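`C/[C:6](C1OCCO1)=[S+:1]\[O-:9].FC(F)(F)[CH:4]=[CH2:8]>>C[C@:6]1(C2OCCO2)[S:1][O:9][CH2:8][C@@H:4]1C(F)(F)F`

`C/[C:6](C1OCCO1)=[S+:1]\[O-:9].O=C[CH:4]=[CH2:8]>>C[C@@:6]1(C2OCCO2)[S:1][O:9][CH2:8][C@H:4]1C=O`

Read from left to right, both reactions drawn here are of one class: each is a 1,3-dipolar cycloaddition of a sulfine (a thiocarbonyl oxide) to an alkene.

One group is all that changes between the two drawings: the substituent on C4 of the alkene is a trifluoromethyl group in the trifluoromethyl member and a formyl group in the formyl member. The sulfine is the same molecule in both. Its sulfur, S1, carries a formal positive charge and is double-bonded to C6 and single-bonded to O9, which carries the formal negative charge. C6 bears a methyl group and a saturated five-membered ring of three carbons and two oxygens, attached through the ring carbon between the two oxygens. The alkene has a bare methylene end, C8, and an inner carbon, C4, with one hydrogen and the varied group.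

In both members, two new bonds form: C6-C4 and O9-C8. C6-S1 drops to a single bond, C4-C8 drops to a single bond, and no drawn connection breaks. The varied group sits directly on C4, an atom that gains a bond. Each product is a saturated five-membered ring running S1, O9, C8, C4, C6 and back to S1, with the formal charges gone. C6 keeps the methyl group and the oxygen ring, C4 keeps the varied group, and both carbons are drawn as stereocentres.

Two barriers that lie 1.0 kcal/mol or less apart count as too close to call; no structure is optimised anew for either level: the geometries are those of B3LYP-D3(BJ)/def2-SVP; the numbers compared are electronic energies in the gas phase; a barrier means, for both members, the height above the separated molecules. The members are compared by their exo transition states, and the endo ones are left out.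

For the trifluoromethyl member the barrier at B3LYP-D3(BJ)/def2-SVP is 12.8 kcal/mol, for the formyl member it is 8.8 kcal/mol; the gap is 4.0 kcal/mol, and the lower barrier is the formyl member's.

At B3LYP-D3(BJ)/def2-TZVP, the trifluoromethyl member has a barrier of 23.7 kcal/mol and the formyl member one of 18.5 kcal/mol; between the two lies a gap of 5.2 kcal/mol, the formyl member being the lower.

With the change of level the trifluoromethyl member's barrier moves by +10.9 kcal/mol and the formyl member's by +9.7 kcal/mol; the gap, the formyl member's barrier less the trifluoromethyl member's, goes from -4.0 kcal/mol to -5.2 kcal/mol: a move of 1.2 kcal/mol.

Over 436 counted pairs, made of 356 reactions of this class, the same change of level moves a barrier by 9.1 kcal/mol in the median and a pair's gap by 0.9 kcal/mol, sizes without sign; eight of ten gaps move by 1.5 kcal/mol or less; where the gap is called at B3LYP-D3(BJ)/def2-SVP, in 297 pairs, the order holds at B3LYP-D3(BJ)/def2-TZVP in 243, turns in none and is too close to call in 54; this pair is among those counted.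

As for a further pair of this class, what the gap is at B3LYP-D3(BJ)/def2-SVP serves as the estimate at B3LYP-D3(BJ)/def2-TZVP, and eight of ten stay within 1.5 kcal/mol of that; a barrier by itself moves by 9.1 kcal/mol in the median, at least twice as far as a gap (0.9 kcal/mol); none of these numbers says how accurate either level is.

The gap of this pair moves by 1.2 kcal/mol, which lies within the 1.5 kcal/mol that covers eight cases of ten; and the order stands: the lower barrier is the formyl member's at B3LYP-D3(BJ)/def2-SVP and at B3LYP-D3(BJ)/def2-TZVP.

How often such an estimate holds was counted on some computed cases of the class; for further cases it may hold less often.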